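I start with what is drawn. The ketene `C[C:9](=[C:4]=O)C(C)C` has C4 between C9 and the ketene oxygen, with a double bond on each side. C9 carries a methyl group and an isopropyl group. The aldehyde `C[CH:1]=[O:8]` has C1, which carries a methyl group and a hydrogen, and O8 is doubly bonded to C1.

Now the bonds. I count two new ones. C9-C1 forms. C4-O8 forms. C9-C4 drops to a single bond. C1-O8 drops to a single bond. The whole change is `CC(C)[C:9](C)=[C:4]=O.C[CH:1]=[O:8]>>CC(C)[C@@:9]1(C)[C:4](=O)[O:8][C@H:1]1C`. The result is a lactone with a four-membered ring. C9 ends up with four carbon neighbours, and its methyl and isopropyl groups stay on it. C1 ends up bonded to C9, O8, its methyl group and its hydrogen.

Where is the fork? The bonds are the same on both paths. The paths go by the names of their products: the cis lactone `CC(C)[C@@:9]1(C)[C:4](=O)[O:8][C@H:1]1C` and the trans lactone `CC(C)[C@@:9]1(C)[C:4](=O)[O:8][C@@H:1]1C`. I compare the two drawings. They differ at C1 alone.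

The forecaster reasoned that only the arrangement of the substituents would separate the paths. The forecaster judged that the isopropyl group would repel an incoming substituent more strongly than the methyl group on C9. The forecaster mistakenly thought that the cis lactone path would keep the methyl group on C1 away from the isopropyl group, and that the trans lactone path would bring those two groups side by side; in fact they lie on the same face of the ring in the cis lactone and on opposite faces in the trans lactone. The forecaster expected that the cis lactone path would have the lower barrier.

Barriers are counted from the separated molecules; unless something else is named they are given in electronic energy, in the gas phase, at ωB97M-V/def2-TZVP//B3LYP-D3(BJ)/def2-SVP. Concerning the barriers, the blind forecast that the cis lactone path would have the lower barrier does not hold: the barrier in electronic energy above the separated molecules at ωB97M-V/def2-TZVP//B3LYP-D3(BJ)/def2-SVP in the gas phase on the trans lactone path, 26.5 kcal/mol, and that on the cis lactone path, 26.0 kcal/mol, are about the same.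

Now the gap itself. The barrier in electronic energy above the separated molecules at ωB97M-V/def2-TZVP//B3LYP-D3(BJ)/def2-SVP in the gas phase of the cis lactone path and that of the trans lactone path lie 0.5 kcal/mol apart, which counts as about the same. The cis lactone path and the trans lactone path lie too close to name a winner.

What do the two transition states look like? I need the terms for that. Bond orders are Wiberg bond orders in the IAO basis and charges are IAO charges, at B3LYP-D3(BJ)/def2-SVP. I place them on the path. The transition state is early in both paths.

Now the two new bonds, one path at a time. I take the cis lactone path. At the transition state of the cis lactone path, C4-O8 and C9-C1 are about equally far along. I take the trans lactone path. At the transition state of the trans lactone path, C4-O8 is further along than C9-C1.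

How far has the carbon-oxygen bond come on each path? The share of its change in bond order that C4-O8 has made at the transition state of the cis lactone path, 36%, is smaller than that at the transition state of the trans lactone path, 48%. I stay with the oxygen of that bond. The charge on O8 at the transition state of the trans lactone path, -0.35 e, is more positive than that at the transition state of the cis lactone path, -0.45 e. I move to the other end of the new carbon-carbon bond's partner, the carbon with the two alkyl groups. Next comes a charge of -0.12 e on C9 at the transition state of the cis lactone path, beside a charge of -0.14 e on C9 at the transition state of the trans lactone path. I check what else the two saddle points share. The two paths are about the same in the share of its change in bond order that C9-C1 has made, the charge on C4 and the charge on C1, all at the transition state.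

I go on to the end of each path, the two lactones. The reaction energy in electronic energy between the separate, relaxed molecules of the two sides at ωB97M-V/def2-TZVP//B3LYP-D3(BJ)/def2-SVP in the gas phase on the trans lactone path, -35.8 kcal/mol, is lower than that on the cis lactone path, -34.7 kcal/mol.

I close with the second set of barriers. The barrier in electronic energy above the separated molecules at B3LYP-D3(BJ)/def2-SVP in the gas phase on the trans lactone path, 21.5 kcal/mol, and that on the cis lactone path, 22.3 kcal/mol, are about the same.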